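The case starts from two small molecules, and the drawings already show which groups stand at the reacting atoms. In `COC[N:7]=[N+:5]=[N-:1]` the chain of three nitrogens runs N7, N5, N1: N7 carries a methylene joined to a methoxy oxygen, N5 bears the formal positive charge, and N1, the terminal atom, bears the formal negative charge and no substituent. In `CC(C)N(C)[C:2]#[N:3]` the cyano carbon C2 is bonded to an amine nitrogen that carries a methyl and an isopropyl group, and the cyano nitrogen N3 has no substituent. Written with its labels, the reaction is `COC[N:7]=[N+:5]=[N-:1].CC(C)N(C)[C:2]#[N:3]>>COC[n:7]1[n:5][n:1][n:3][c:2]1N(C)C(C)C`.

As drawn, from left to right, this step is a 1,3-dipolar cycloaddition of an organic azide to a cyano group.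

Two bonds form, N7-C2 and N1-N3. The drawn product has a ring of five atoms, four nitrogens and one carbon. Going round it from N7, the atoms are N5, N1, N3 and C2, and C2 closes back onto N7. The methoxymethyl group stands on N7 and the amine nitrogen on C2, so the two substituents sit on neighbouring ring atoms. N7-N5, N5-N1 and C2-N3 remain as links of the ring.

Those are the drawn facts; the energies and bond orders along the path are a matter for the calculation. Throughout, by bond order is meant the Wiberg bond order in the IAO basis. Here, unless something else is named, barriers are counted from the complex of the two partners and given in electronic energy, in the gas phase, at B3LYP-D3(BJ)/def2-SVP.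

How far apart do N7 and C2 stand on the climb, and N1 and N3? At 27% of the stretch of the path in which the bonds change, the electronic energy at B3LYP-D3(BJ)/def2-SVP in the gas phase is 23.9 kcal/mol above the complex of the two partners, with N7-C2 at 2.11 Å (bond order 0.24), N1-N3 at 2.24 Å (0.19).

Where does the transition state lie? The transition state lies at 40% of the stretch of the path in which the bonds change.

How high does it stand? The calculation assigns this saddle point a 26.0 kcal/mol barrier in electronic energy above the complex of the two partners at B3LYP-D3(BJ)/def2-SVP in the gas phase. Beside it stands a 29.1 kcal/mol barrier in electronic energy above the complex of the two partners at ωB97M-V/def2-TZVP//B3LYP-D3(BJ)/def2-SVP in the gas phase.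

Is that transition state early or late? Early or late is judged here by the bond orders: on average the two forming bonds have come 30% of their way at the transition state (early under 40%, late over 60%), which makes it early; the place on the way, in per cent of the stretch, is a second measure. Along the path the bonds change in one stage.

Then the eye returns to N7-C2 and N1-N3: at 97% of the stretch of the path in which the bonds change, the electronic energy at B3LYP-D3(BJ)/def2-SVP in the gas phase is 16.3 kcal/mol below the complex of the two partners, with N7-C2 at 1.41 Å (bond order 1.12), N1-N3 at 1.44 Å (1.17).

The point at 97% of that stretch is not the path's end: its energy stands 7.5 kcal/mol above the minimum at the product end of the path. For this step the calculation gives a reaction energy that comes to -23.8 kcal/mol in electronic energy between the minima at the two ends of the path at B3LYP-D3(BJ)/def2-SVP in the gas phase.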